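`[CH:5]#[N+:3][O-:1].CC/[CH:2]=[CH:4]/C=O`

The question is what happens to the barrier and the transition state of this cycloaddition when the hydrogen on C5 of the nitrile oxide is replaced by a trifluoromethyl group.

The two dipoles are `[CH:5]#[N+:3][O-:1]` and `FC(F)(F)[C:5]#[N+:3][O-:1]`, and both add to the enal `CC/[CH:2]=[CH:4]/C=O`. In the enal, C2 carries the ethyl group and C4 carries the aldehyde group, and a double bond joins the two. Each dipole runs from C5 through N3 to O1. C5 bears the group that varies, so the change sits directly on an atom that gains a bond. The new bonds are C5-C2 and O1-C4, C2-C4 drops to a single bond, and C5-N3 drops from a triple to a double bond. The product ring holds five atoms: C2, C4, O1, N3 and C5.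

From the structures one would expect the dipole to donate into the vacant orbital of the alkene at C2. The forecaster reasoned that a trifluoromethyl group on C5 would pull electron density from that very carbon and lower the filled orbital of the dipole, which would weaken this donation. The same group would lower the empty orbital of the dipole too, but the forecaster judged the enal a poor donor and the compensation partial. The forecaster also expected the trifluoromethyl group to meet the ethyl group on C2 as the carbon-carbon bond forms, with a penalty that would be real but not severe. The forecaster concluded that both effects would point the same way, that the hydrogen member should have the lower barrier, and that the partial compensation would temper the gap.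

What follows is electronic energy at ωB97M-V/def2-TZVP on geometries from B3LYP-D3(BJ)/def2-SVP in the gas phase wherever nothing else is named, with each barrier counted from the separated molecules. Take the direction of the effect. The blind forecast that the hydrogen member would have the lower barrier does not hold: the barrier in electronic energy above the separated molecules at ωB97M-V/def2-TZVP//B3LYP-D3(BJ)/def2-SVP in the gas phase for the hydrogen member, 14.5 kcal/mol, is higher than that for the trifluoromethyl member, 11.6 kcal/mol. Between the two members, the barrier in electronic energy above the separated molecules at ωB97M-V/def2-TZVP//B3LYP-D3(BJ)/def2-SVP in the gas phase of the trifluoromethyl member lies 2.9 kcal/mol below that of the hydrogen member. As for the size of that gap, the blind forecast of 2.0 kcal/mol for the gap by which the hydrogen member would lie below the other, both barriers taken in electronic energy above the separated molecules at ωB97M-V/def2-TZVP//B3LYP-D3(BJ)/def2-SVP in the gas phase, came out 4.9 kcal/mol too large.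

Now the transition states, bond by bond. Bond orders are Wiberg bond orders in the IAO basis and charges are IAO charges, at B3LYP-D3(BJ)/def2-SVP. The group stands on C5. The bond to ask about next is C5-C2, and then O1-C4. The optimised structures show 2.12 Å for C5-C2 and 2.47 Å for O1-C4 at the transition state of the hydrogen member, beside 2.15 Å for C5-C2 and 2.50 Å for O1-C4 at the transition state of the trifluoromethyl member. The two members are about the same in the C5-C2 distance, the charge on C2 and the charge on C4, all at the transition state. At the transition state of the hydrogen member, C5-C2 is further along than O1-C4. The transition state is early in both members.

Next come the charges on the two ends of the dipole. On the atom that carries the change, the charge on C5 at the transition state of the hydrogen member, -0.13 e, is more negative than that at the transition state of the trifluoromethyl member, -0.04 e. At the opposite end, the calculation has O1 with a charge of -0.28 e at the transition state of the hydrogen member, beside O1 with a charge of -0.26 e at the transition state of the trifluoromethyl member.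

The step ends at the products `CC[C@@H]1C=NO[C@H]1C=O` and `CC[C@H]1C(C(F)(F)F)=NO[C@@H]1C=O`, and for these the reaction energy in electronic energy between the separate, relaxed molecules of the two sides at ωB97M-V/def2-TZVP//B3LYP-D3(BJ)/def2-SVP in the gas phase for the trifluoromethyl member, -51.1 kcal/mol, is lower than that for the hydrogen member, -44.2 kcal/mol.

For comparison, the barrier in electronic energy above the separated molecules at B3LYP-D3(BJ)/def2-SVP in the gas phase for the hydrogen member, 9.3 kcal/mol, is higher than that for the trifluoromethyl member, 6.0 kcal/mol.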